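A methyl group sits on the carbonyl carbon of one molecule and an amino group on an alkene carbon of the other: `C[CH:2]=[O:8].N[CH:7]=[CH2:6]>>C[C@H:2]1[O:8][C@@H:7](N)[CH2:6]1`. The bonds that change in this step: a carbon-carbon bond forms, a carbon-oxygen bond forms, a carbon-carbon double bond becomes a single bond and a carbon-oxygen double bond becomes a single bond; the members of its class, steps that start from two molecules, drawn from a public data set and recomputed here, share this pattern. For the class it counts which bonds change and which of them share an atom, nothing else in the molecules; no member has more than 10 non-hydrogen atoms.

One molecule is acetaldehyde, `C[CH:2]=[O:8]`. Its carbonyl carbon C2 bears the methyl group and one hydrogen, and a double bond joins it to the oxygen O8. The other is vinylamine, `[CH2:6]=[CH:7]N`. Its carbon C7 bears the amino group and one hydrogen, and a double bond joins it to C6, a methylene end with two hydrogens. C2-C6 forms between the carbonyl carbon and the methylene end, a new carbon-carbon bond. O8-C7 forms between the carbonyl oxygen and the carbon that bears the amino group, a new carbon-oxygen bond. C7-C6 drops to a single bond, and C2-O8 drops to a single bond. The product, `C[C@@H:2]1[CH2:6][C@H:7](N)[O:8]1`, is an oxetane, a new four-membered ring of one oxygen and three carbons, with the methyl group and a hydrogen on C2 and the amino group and a hydrogen on C7, each of these two carbons a stereocentre as drawn.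

B3LYP-D3(BJ)/def2-SVP, gas phase, for energies, geometries and harmonic frequencies alike; in this class two molecules meet at the saddle point, and both barriers count from the separated molecules. At absolute zero the vibrations still hold energy, the zero-point energy; its change up to the saddle point corrects the electronic barrier. The electronic barrier of this step, 31.4 kcal/mol, becomes 33.6 kcal/mol with zero-point energy: the correction amounts to +2.2 kcal/mol. 181 steps counted for the class: a median correction of +1.0 kcal/mol, four in five between +0.1 kcal/mol and +2.0 kcal/mol; this step's correction lies over that range. Adding 1.0 kcal/mol to the electronic barrier of each of these steps gave the one with zero-point energy to within 1.0 kcal/mol in at least four cases in five: the margin to keep. Checked on this step itself: 32.4 kcal/mol from the rule, 33.6 kcal/mol from the calculation, a distance of 1.2 kcal/mol, outside the margin.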